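`COC(=O)[C:2](=[CH2:4])[CH2:6][O:1][S@:9](=O)C(C)(C)C`

What does putting a methoxycarbonyl group in place of the methoxy group on C2 do to this step?

The single change sits on C2: a methoxy group in one member, a methoxycarbonyl group in the other, and all the remaining atoms alike. Take the methoxycarbonyl member as drawn, `COC(=O)[C:2](=[CH2:4])[CH2:6][O:1][S@:9](=O)C(C)(C)C>>COC(=O)[C:2]([CH2:4][S:9](=O)(C(C)(C)C)=[O:1])=[CH2:6]`, and beside it the methoxy member, `CO[C:2](=[CH2:4])[CH2:6][O:1][S@:9](=O)C(C)(C)C>>CO[C:2]([CH2:4][S:9](=O)(C(C)(C)C)=[O:1])=[CH2:6]`. Read along the labels. C2 carries the varied group, has a double bond to C4 and a single bond to C6; C6 holds O1, and O1 holds S9. In the product S9 is bonded to C4, O1-S9 has gone from a single to a double bond, and the carbon-carbon double bond lies between C2 and C6. So C4-S9 forms and C6-O1 breaks. The varied group stands on neither of these two bonds: its carbon, C2, is the neighbour of both C4 and C6. Two questions are open now. How high is the barrier in each member, and what differs at the two transition states?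

Energies first. For all that comes, unless something else is named, an energy here is an electronic energy at ωB97M-V/def2-TZVP on geometries from B3LYP-D3(BJ)/def2-SVP in the gas phase and a barrier is counted from the reactant at its lowest located minimum. From the methoxy member to the methoxycarbonyl member the barrier in electronic energy above the reactant at its lowest located minimum at ωB97M-V/def2-TZVP//B3LYP-D3(BJ)/def2-SVP in the gas phase goes down by 8.0 kcal/mol, from 40.2 kcal/mol to 32.2 kcal/mol.

Now the transition states, where the reacting atoms form a ring of five atoms in each member. How long is C6-O1, the bond that breaks? C6-O1 at the transition state of the methoxycarbonyl member, 1.99 Å, is shorter than that bond at the transition state of the methoxy member, 2.15 Å. And C4-S9, the new bond? C4-S9 at the transition state of the methoxy member, 2.59 Å, is longer than that bond at the transition state of the methoxycarbonyl member, 2.44 Å.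

To judge how far the bonds have changed, note that by bond order is meant the Wiberg bond order in the IAO basis, at B3LYP-D3(BJ)/def2-SVP. Across the pair, the mean share of their change in bond order that the two forming and breaking bonds have made at the transition state of the methoxy member, 46%, and that at the transition state of the methoxycarbonyl member, 48%, are about the same. Inside the methoxy member, at the transition state of the methoxy member, C4-S9 is less advanced than C6-O1. How evenly do the two bonds change in each member? The synchronicity at the transition state of the methoxycarbonyl member, 0.81, is larger than that at the transition state of the methoxy member, 0.55. As for the place of the saddle point on the path, the transition state is central in both members.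

Where does each step end? The methoxycarbonyl member comes to a reaction energy of -12.8 kcal/mol in electronic energy between the reactant and the product, each at its lowest located minimum at ωB97M-V/def2-TZVP//B3LYP-D3(BJ)/def2-SVP in the gas phase for the methoxycarbonyl member. The methoxy member comes to a reaction energy of -11.8 kcal/mol in electronic energy between the reactant and the product, each at its lowest located minimum at ωB97M-V/def2-TZVP//B3LYP-D3(BJ)/def2-SVP in the gas phase for the methoxy member.

And the C6-O1 distance at the transition state, how does it go with the barrier in this pair?

In this pair the lower barrier in electronic energy above the reactant at its lowest located minimum at ωB97M-V/def2-TZVP//B3LYP-D3(BJ)/def2-SVP in the gas phase goes with the shorter C6-O1 distance at the transition state.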